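What bonds change in each of two reactions drawn side by side, and what does the calculation find for the pair?

`C=[C:4](C)[NH:2]N` and `N[CH:11]=[O:7]` are the starting structures of the first reaction, and `CC(C)=C(C)[N:10]=[C:6]=N` and `[H][H]` are those of the second reaction.

In the hydrazine of the first reaction, C4 carries a methylene end through a double bond, a methyl group and N2. N2 in turn carries a hydrogen and a terminal amino group, and a nitrogen-nitrogen single bond joins it to that group. Its partner in the first reaction is formamide: C11 carries a hydrogen, an amino group and O7, and a double bond ties O7 to C11.

In the carbodiimide of the second reaction, C6 stands between two nitrogen atoms and has a double bond to each of them. One of these nitrogen atoms is N10; the other is a terminal nitrogen bearing a hydrogen. N10 carries an alkenyl chain: a carbon with a methyl group, joined by a double bond to a carbon with two methyl groups. Its partner in the second reaction is dihydrogen, in which a single bond joins Ha to Hb and neither atom has any other bond.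

The first reaction ends at `C=[C:4](C)[O:7][CH:11](N)[NH:2]N`. The methylene end and the methyl group remain on C4, but C4 now stands on oxygen: it is bound to O7, and O7 is bound to C11. N2 keeps its hydrogen and its amino group and now stands on C11. Bond by bond, N2-C11 forms. C4-O7 forms too. N2-C4 breaks. C11-O7 drops to a single bond. These four bonds run around N2, C4, O7 and C11, and at the transition state these reacting atoms form a ring of four atoms. What is there at the end that was not there at the start is a carbon, C11, with bonds to three atoms of oxygen and nitrogen, and an oxygen, O7, with two single bonds to carbon. The carbon-oxygen double bond of formamide is gone.

The second reaction ends at `[H]/N=[CH:6]/[NH:10]C(C)=C(C)C`. Hb now sits on C6 and Ha sits on N10, and both atoms of the dihydrogen have ended on the former carbodiimide. N10 keeps its alkenyl chain, and the terminal nitrogen keeps its hydrogen and its double bond to C6. Bond by bond, C6-Hb forms. N10-Ha forms too. Ha-Hb breaks. N10-C6 drops to a single bond. Here the reacting atoms are N10, C6, Hb and Ha, and at the transition state they too form a ring of four atoms. At the end, C6 carries a hydrogen, a single bond to N10 and one double bond, where at the start it carried two double bonds.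

The tally of changes reads alike in the two drawings: two bonds form, one breaks, and one double bond drops to a single bond. What moves is not alike. In the first reaction a carbon group passes from nitrogen to oxygen, the bond that breaks joins carbon to nitrogen, and the double bond that gives way joins carbon to oxygen. In the second reaction dihydrogen adds across a carbon-nitrogen double bond, and the bond that breaks joins hydrogen to hydrogen. The groups around the reacting atoms are also unlike: amino groups in the first reaction, methyl groups on an alkenyl chain in the second.

Read across the two drawings, one or more of the bonds that form or break in the second reaction end at a hydrogen atom, in the first reaction none does; both start from two molecules and end as one; the two are paired because their electronic barriers lie within 5.0 kcal/mol, their heavy atoms within three, they share no molecule and are not of one class.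

The carbon-carbon double bond of each reaction stands in the drawing at both ends of the arrow.

Each barrier is counted from the separated molecules; all stand at ωB97M-V/def2-TZVP on geometries from B3LYP-D3(BJ)/def2-SVP in the gas phase.

Temperature 298.15 K; zero-point and thermal terms from a frequency calculation at B3LYP-D3(BJ)/def2-SVP.

From electronic energy to free energy, the first reaction's barrier in kcal/mol reads 61.4 (electronic energy), 62.7 (zero-point energy added), 61.5 (enthalpy), 75.4 (free energy, harmonic, 1 atm), 73.7 (free energy, low modes after Grimme, 1 M).

The barrier of the second reaction, kind by kind, in kcal/mol: 65.1 (electronic energy), 66.4 (with zero-point energy), 64.7 (enthalpy), 73.7 (free energy, harmonic, 1 atm), 71.7 (free energy, low modes after Grimme, 1 M).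

Moving the standard state from 1 atm to 1 M lowers both free-energy barriers by 1.9 kcal/mol at 298.15 K (RT ln 24.46): in each reaction two molecules become one saddle point.

Apart from the standard state, the last step moves the first reaction's barrier by about +0.1 and the second's by about -0.1 kcal/mol: the low modes' treatment after Grimme.

The second reaction's barrier is the higher by 3.7 kcal/mol in electronic energy and the lower by 2.0 kcal/mol in free energy (low modes after Grimme, 1 M): the two have changed places.

Zero-point energy changes the first reaction's barrier less the second's by 0.0, the step to enthalpy by +0.5, the step to free energy by +4.9 and the last step by +0.3 kcal/mol; a plus raises the first reaction's barrier against the second's.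

Of the four steps the step to free energy moves the gap most; in 42 of every 100 pairs of this kind (a hydrogen at the changing bonds in one reaction alone; both from two molecules to one) chosen as this one is, computed alike, in which one step leads at all, the same step leads.

Going from enthalpy to free energy (harmonic, 1 atm) moves the first reaction's barrier by +13.9 and the second reaction's by +9.0 kcal/mol: the first reaction's step is the higher by 4.9 kcal/mol.

The first reaction: translation +10.7, rotation +5.6, vibrations -2.4 kcal/mol: together the step of +13.9 kcal/mol from enthalpy to free energy (harmonic, 1 atm).

The second reaction's step from enthalpy to free energy (harmonic, 1 atm), +9.0 kcal/mol, by its parts: +8.4 from translation, +0.9 from rotation, -0.3 kcal/mol from vibrations.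

The gap between the two steps comes from the motion of whole molecules (translation and rotation), 7.0 kcal/mol; 2.1 kcal/mol of it is taken back by the vibrations; the larger of the two differences comes from the motion of whole molecules in 82 of 100 pairs of this kind in which this step leads.

This pair's two zero-point steps are about the same; in 67 of 100 pairs of this kind the zero-point step is the lower where a hydrogen is among the atoms whose bonds form or break; this share is counted over all pairs of the kind, and asks only which zero-point step is the lower.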